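`C=CC[N+:4](=[CH2:3])[O-:7].CC(=O)[C:5](C)=[CH2:1]`

The ring of atoms in which the bonds change has five members: C3, N4, O7, C5 and C1. Three of them, C3, N4 and O7, come from one partner, and two, C5 and C1, from the other. The reaction as drawn is `C=CC[N+:4](=[CH2:3])[O-:7].CC(=O)[C:5](C)=[CH2:1]>>C=CC[N:4]1[CH2:3][CH2:1][C@@:5](C)(C(C)=O)[O:7]1`. As drawn, from left to right, this step is a 1,3-dipolar cycloaddition of a nitrone to an alkene.

One partner, `C=CC[N+:4](=[CH2:3])[O-:7]`, has N4 at its centre. N4 carries the formal positive charge, is double-bonded to the methylene carbon C3 and single-bonded to O7, which carries the formal negative charge, and it holds an allyl group as well. The other partner, `[CH2:1]=[C:5](C)C(C)=O`, has a double bond between the methylene end C1 and C5, and C5 also bears a methyl group and an acetyl group.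

In the product, `C=CC[N:4]1[CH2:3][CH2:1][C@@:5](C)(C(C)=O)[O:7]1`, the five atoms are closed into a ring. Two bonds form, C3-C1 and O7-C5. C3-N4 drops to a single bond. C1-C5 drops to a single bond as well. The formal charges on N4 and O7 are gone, and C5 now carries O7, C1, the methyl group and the acetyl group. The allyl double bond and the acetyl carbonyl group are drawn alike on both sides. The transition state in the calculation is exo, with the acetyl group as the reference group, and s-cis at the carbonyl group on C5.

Two things are open: where the transition state lies, and how the two new bonds share the path. Two conventions come in here. Unless the sentence names something else, read every energy as electronic energy at B3LYP-D3(BJ)/def2-SVP in the gas phase and every barrier as measured from the complex of the two partners. By bond order is meant the Wiberg bond order in the IAO basis, by charge the IAO charge. The atoms to watch are C3 and C1, and O7 and C5. At 2% of the stretch of the path in which the bonds change, the electronic energy at B3LYP-D3(BJ)/def2-SVP in the gas phase is 3.1 kcal/mol above the complex of the two partners, with C3-C1 at 2.71 Å (bond order 0.07), O7-C5 at 2.62 Å (0.05).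

Where on the path does the transition state lie? 42% of the stretch of the path in which the bonds change lies before the transition state. How high is it? The climb comes out as a barrier that comes to 10.8 kcal/mol in electronic energy above the complex of the two partners at B3LYP-D3(BJ)/def2-SVP in the gas phase. A second calculation gives a barrier that comes to 15.1 kcal/mol in electronic energy above the complex of the two partners at ωB97M-V/def2-TZVP//B3LYP-D3(BJ)/def2-SVP in the gas phase. Is this transition state early or late? Early or late is judged here by the bond orders: on average the two forming bonds have come 36% of their way at the transition state (early under 40%, late over 60%), which makes it early; the place on the way, in per cent of the stretch, is a second measure.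

Which of the two new bonds has come further at the transition state? At the transition state, C3-C1 is further along than O7-C5.

Do C3-C1 and O7-C5 change together or one after the other? Along the path O7-C5 lags behind C3-C1. On the stretch itself, C3-C1 is half changed at 44% of the stretch of the path in which the bonds change, and O7-C5 is half changed at 65% of that stretch. The path runs in one stage.

Now the two new bonds once more, C3-C1 and O7-C5. At 76% of the stretch of the path in which the bonds change, the electronic energy at B3LYP-D3(BJ)/def2-SVP in the gas phase is 3.4 kcal/mol below the complex of the two partners, with C3-C1 at 1.59 Å (bond order 0.92), O7-C5 at 1.94 Å (0.59). At 76% of that stretch the path is not yet at its end: the energy there lies 18.7 kcal/mol above the minimum at the product end of the path. The calculation gives a reaction energy that comes to -22.1 kcal/mol in electronic energy between the minima at the two ends of the path at B3LYP-D3(BJ)/def2-SVP in the gas phase.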